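Start with the drawn structures: `c12c(nccc1CN1CCN(CC1)C[C:5]#[CH:1])c(ccc2)O.c1c(ccc(c1)C[N:4]=[N+:8]=[N-:6])F>>c1c2c(nccc2CN2CCN(CC2)C[c:5]2[n:6][n:8][n:4](Cc3ccc(F)cc3)[cH:1]2)c(O)cc1`. What do you see on the left? In the substrate, C1 is the terminal alkyne carbon and carries a hydrogen. C5 is the internal alkyne carbon, joined to a methylene group on the piperazine nitrogen. In the fluorobenzyl azide, N4 carries the benzyl group, N8 is the central nitrogen and N6 the terminal one. Now look at the right. C1-N4 and C5-N6 are new bonds, and the atoms C1, C5, N4, N8 and N6 make up one ring. The reaction is a cycloaddition of an azide to a terminal alkyne that gives the 1,4-triazole.

Suppose you had only these drawings. The forecaster had the structures, the changing bonds, the method and the questions, and no number. What barrier would such a reader expect? The forecaster reasoned that the alkyne substituent would do little to activate the triple bond. The forecaster judged the para fluorine too remote to matter. It expected a barrier close to that of a simple alkyl azide with a simple alkyl alkyne. It expected the main cost to lie in bending both partners out of their linear shapes. It also expected dispersion contact between the partners to lower the barrier slightly.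

And the two forming bonds? The forecaster reasoned that N4 could come close to the open carbon C1 despite its benzyl group. It reasoned that the substituent on C5 should keep N6 slightly farther away. It expected C1-N4 to be a little shorter at the transition state and C5-N6 a little longer.

Now the calculation. A neural network potential named OrbMol v2 provided both energies and geometries. The potential approximates ωB97M-V/def2-TZVPD. A small network taught on related steps at the potential's target DFT level corrected geometries and energies alike. Counting starts at the isolated molecules, with gas-phase electronic energy.

How high is the climb? You arrive at a 17.2 kcal/mol barrier. The blind forecast of 19.0 kcal/mol for the barrier lay 1.8 kcal/mol too high. For the step as a whole, you get an energy of reaction of -74.6 kcal/mol between the isolated, relaxed molecules of both sides. One initial conformer lies behind the barrier.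

Next, the bonds. Wiberg bond orders and charges are those of GFN2-xTB. How far have the new bonds come at the transition state? The computation gives C1-N4 with a bond order of 0.27 in the transition state and C5-N6 with a bond order of 0.26. What of the bonds inside the alkyne and azide units? There you read C1-C5 with a bond order of 2.58, N4-N8 with a bond order of 1.44 and N8-N6 with a bond order of 2.12.

Then the distances. For comparison, take the product, with C1-N4 at 1.35 Å at the end of the path and a C5-N6 distance of 1.36 Å at the end of the path. Back at the transition state, the optimised structure shows C1-N4 at 2.11 Å at the transition state. The guess of 2.12 Å for C1-N4 was 0.01 Å too long. The other new bond shows C5-N6 at 2.18 Å at the saddle point. The forecast of 2.20 Å for C5-N6 lay 0.02 Å too long.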